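`N[CH:5]1[N:1]=[CH:3]O[NH:8]1`

The bond to make is N8-C3 and the bond to break is C5-N8 in the step `N[CH:5]1[N:1]=[CH:3]O[NH:8]1>>N/[CH:5]=[N:1]/[CH:3]1O[NH:8]1`. A class here gathers steps in which the same bonds change; in this step a carbon-nitrogen bond forms, a carbon-nitrogen bond breaks, a carbon-nitrogen single bond becomes a double bond and a carbon-nitrogen double bond becomes a single bond; its fellow members are steps that start from one molecule, from a public data set, recomputed here. In the steps of one class the same bonds change and the same ones share an atom; the members have at most 10 non-hydrogen atoms.

What is the starting molecule? It is a single five-membered ring, read round as C5, N1, C3, the ring oxygen, N8 and back to C5. The one double bond of the ring lies between N1 and C3.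

What sits at the reacting atoms? C5 is a saturated carbon that carries an amino group and one hydrogen, and it is bonded to both N1 and N8. C3 carries one hydrogen and the ring oxygen. N1 bears no hydrogen. N8 carries one hydrogen and is bonded to the ring oxygen.

What is new in the product? C5-N8 breaks, which opens the five-membered ring. N8-C3 closes a three-membered ring of C3, N8 and the oxygen. C3-N1 drops to a single bond, and C5-N1 rises to a double bond. C3 now bears the oxygen, N8, N1 and one hydrogen. C5 bears the amino group, one hydrogen and the double bond to N1.

Gas phase, electronic energies, barriers from the minimum at the reactant end of the path; the geometries come from B3LYP-D3(BJ)/def2-SVP.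

From B3LYP/def2-SVP to B3LYP-D3(BJ)/def2-SVP this step's barrier goes from 59.1 kcal/mol to 59.4 kcal/mol: by +0.3 kcal/mol. Among the 116 steps of its class computed alike the median move is -0.7 kcal/mol; between -2.3 kcal/mol and 0.0 kcal/mol lie eight of ten: this step lies over the upper end of that span. The class's median move, -0.7 kcal/mol, is smaller than the allowance, so it is the allowance that counts; the barrier at B3LYP-D3(BJ)/def2-SVP of a next step computed alike is estimated by its barrier at B3LYP/def2-SVP with the class's median added, give or take 1.6 kcal/mol: the sum lay that near in eight of ten or more of the steps counted. This step's own two misses: 0.3 kcal/mol with nothing added, 1.0 kcal/mol with the median added (58.4 kcal/mol against 59.4 kcal/mol); the second is within the allowance; on this step the median added makes the miss larger, not smaller; the allowance is the longer of the span's two sides from the median, so a step beyond the end nearer the median can still lie within the allowance. The 116 steps counted include this step.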